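What a forecaster could see of this step was its structures, the bonds that change, the level and the medium; what it could not see was any number of the calculation, whether an energy or a distance. From the drawing alone it had three matters to settle: the height of the barrier, the distances of the two breaking bonds at the saddle point, and where along the path the transition state would lie.

The step as drawn is `CO[C:6]1=[C:8](c2ncco2)[CH2:7][N:1]=[N:5][CH2:4]1>>CO[C:6]([C:8](c1ncco1)=[CH2:7])=[CH2:4].[N:1]#[N:5]`. The step drawn here, read from left to right, is a retro-Diels-Alder loss of dinitrogen from a 3,6-dihydropyridazine to a diene.

The reactant is a six-membered ring. Its atoms run C6, C8, C7, N1, N5, C4 and back to C6. C6 and C8 share a carbon-carbon double bond, N1 and N5 share a nitrogen-nitrogen double bond, and C4 and C7 are the two saturated carbons between these pairs. A methoxy group stands on C6 and an oxazolyl ring stands on C8. The two bonds C7-N1 and C4-N5 break. C7-C8 and C6-C4 rise to double bonds, and C8-C6 drops to a single bond. The product is an open diene with C4 and C7 as its methylene ends, and the two nitrogens leave as dinitrogen.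

The forecaster reasoned that expelling dinitrogen would release a great deal of energy because of the strength of the triple bond in the leaving molecule. It concluded that the transition state should be early. It also expected the stretch of the two breaking bonds to stay limited at such a point. The forecaster argued that the methoxy group and the oxazolyl ring would help the product diene and would lower the barrier somewhat. The forecaster assumed that rings of this kind would lose dinitrogen more readily than comparable rings would lose a hydrocarbon fragment. The forecaster expected C4-N5 to stretch slightly further than C7-N1 because the adjacent methoxy group should be the stronger donor.

The calculation now takes these matters one at a time, with the energies coming in at the start. For those energies, the level is ωB97M-V/def2-TZVP//B3LYP-D3(BJ)/def2-SVP in the gas phase and the energies are given in electronic energy, unless something else is named; a barrier is counted from the minimum at the reactant end of the path. The overall step carries a reaction energy in electronic energy between the minima at the two ends of the path at ωB97M-V/def2-TZVP//B3LYP-D3(BJ)/def2-SVP in the gas phase that comes to -39.5 kcal/mol. The climb from the ring to the saddle point is a barrier in electronic energy above the minimum at the reactant end of the path at ωB97M-V/def2-TZVP//B3LYP-D3(BJ)/def2-SVP in the gas phase that comes to 14.0 kcal/mol. The blind forecast of 24.0 kcal/mol for the barrier in electronic energy above the minimum at the reactant end of the path at ωB97M-V/def2-TZVP//B3LYP-D3(BJ)/def2-SVP in the gas phase came out 10.0 kcal/mol too high.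

The saddle point itself is characterised by a single imaginary frequency of 463i cm-1. Of the stretching of the two breaking bonds in the imaginary mode, C7-N1 makes up 47%. Along the path the bonds change in one stage.

The geometry comes next, one breaking bond at a time. The optimised structures have C7-N1 measuring 1.49 Å at the reactant end of the path and C7-N1 measuring 1.70 Å at the transition state. For this bond, the forecast of 2.12 Å for C7-N1 came out 0.42 Å too long. The other breaking bond appears with C4-N5 measuring 1.51 Å at the reactant end of the path and C4-N5 measuring 1.98 Å at the transition state. The forecast of 2.18 Å for C4-N5 came out 0.20 Å too long.

Distances alone leave the electronic side of the saddle point open, and two further measures describe it. By bond order is meant the Wiberg bond order in the IAO basis, by charge the IAO charge, at B3LYP-D3(BJ)/def2-SVP. The two breaking bonds stand at a C7-N1 bond order of 0.68 at the transition state and a C4-N5 bond order of 0.51. The carbon framework of the diene shows a C7-C8 bond order of 1.19, a C6-C4 bond order of 1.30 and a C8-C6 bond order of 1.38. The departing nitrogen pair has an N5-N1 bond order of 2.35.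

The charges on the two ends of the breaking bonds can be read at both points of the path. The calculation assigns a charge of -0.22 e on C4 at the reactant end of the path and a charge of -0.30 e on C4 at the transition state. Beside these stand a charge of -0.10 e on N5 at the reactant end of the path and a charge of -0.06 e on N5 at the transition state.

How far along the path, then, does the saddle point lie? C7-N1 has covered 30% of the way to its product bond order, and C4-N5 has covered 47% of the way to its product bond order. The two breaking bonds have made 38% of their change in bond order on average. The blind forecast that the transition state would be early holds: the transition state is early.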